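Question: how does `O=C/N=C/O` break apart into `N#CO` and `C=O`, where on the path does the transition state lie, and how high is the barrier?

Start from the structure as drawn, `O=[CH:3]/[N:5]=[CH:9]/O`. The nitrogen N5 sits in the middle of the chain. On one side it carries the formyl carbon C3, which bears a carbonyl oxygen and a hydrogen of its own. On the other side it is doubly bonded to C9, which bears a hydroxy group and the hydrogen H9. The products tell which bonds must change. C9-H9 breaks, C3-H9 forms, and C3-N5 breaks. The hydrogen thus moves from one carbon to the other across the nitrogen, and the reacting atoms C9, N5, C3 and H9 make up a ring of four atoms at the transition state. The fragment around C9 leaves as `O[C:9]#[N:5]`, the fragment around C3 as `O=[CH2:3]`.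

What would one expect from the structures alone? The forecaster reasoned that a hydrogen shift through so tight a ring should have poor orbital overlap. It reasoned that the hydroxy oxygen on C9 could feed its lone pair into the growing carbon-nitrogen multiple bond, and that the carbonyl oxygen should make C3 a fair acceptor for the hydrogen. The forecaster concluded that the barrier would be large all the same. The forecaster expected the motion of the hydrogen to come first, with C9-H9 stretching before C3-H9 is made, because the acceptor carbon was thought to need the hydrogen before its bond to nitrogen could give way. The transition state should then show the hydrogen largely handed over, and the forecaster judged that this would place it late. The path was expected to run in two stages, hydrogen transfer and then cleavage of the carbon-nitrogen bond.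

Now follow the path. Two conventions are needed: what follows is electronic energy at B3LYP-D3(BJ)/def2-SVP in the gas phase wherever nothing else is named, with each barrier counted from the minimum at the reactant end of the path, and charges are IAO charges and bond orders are Wiberg bond orders in the IAO basis.

Look at where H9 stands at the start of the stretch, and at the bond from C3 to nitrogen: at 1% of the stretch of the path in which the bonds change the electronic energy at B3LYP-D3(BJ)/def2-SVP in the gas phase is 24.6 kcal/mol above the minimum at the reactant end of the path, with C3-H9 at 2.12 Å (bond order 0.01), C9-H9 at 1.12 Å (0.88), C3-N5 at 1.48 Å (0.95).

Where is the top of the path? The transition state comes at 66% of the stretch of the path in which the bonds change. The calculation gives an 87.5 kcal/mol barrier in electronic energy above the minimum at the reactant end of the path at B3LYP-D3(BJ)/def2-SVP in the gas phase. A single-point energy on the same geometry yields an 87.6 kcal/mol barrier in electronic energy above the minimum at the reactant end of the path at ωB97M-V/def2-TZVP//B3LYP-D3(BJ)/def2-SVP in the gas phase. As to the height, the blind forecast of 47.0 kcal/mol for the barrier in electronic energy above the minimum at the reactant end of the path at B3LYP-D3(BJ)/def2-SVP in the gas phase lies 40.5 kcal/mol under the calculated value. Regarding the place of the saddle point, the blind forecast that the transition state would be late does not hold: judged by how far the bond changes have come, the transition state is central.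

How do the three bonds compare at the top? In the optimised saddle point, at the transition state, C3-H9 is less advanced than C3-N5. Turning to the sequence of the two bonds to hydrogen: the blind forecast that C9-H9 would change before C3-H9 along the path has the numbers leaning its way: the bond orders beyond the top put C9-H9 ahead, though the lead is not wide enough on every measure for a firm call.

Beyond the top, look again at which carbon H9 is attached to and at the distance between C3 and N5: at 76% of the stretch of the path in which the bonds change the electronic energy at B3LYP-D3(BJ)/def2-SVP in the gas phase is 81.4 kcal/mol above the minimum at the reactant end of the path, with C3-H9 at 1.22 Å (bond order 0.67), C9-H9 at 1.59 Å (0.15), C3-N5 at 2.07 Å (0.24).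

The blind forecast that the path would run in two stages does not hold: the path runs in one stage.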